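`C[C:7](C)=[S+:5][O-:4].O=C/[CH:3]=[CH:9]/c1ccco1>>C[C:7]1(C)[S:5][O:4][C@H:9](c2ccco2)[C@H:3]1C=O`

`C[C:7](C)=[S+:5][O-:4].CC/[CH:9]=[CH:3]/C=O>>CC[C@@H:9]1[O:4][S:5][C:7](C)(C)[C@H:3]1C=O`

The two reactions shown share their class: either one, taken from left to right as drawn, is a 1,3-dipolar cycloaddition of a sulfine (a thiocarbonyl oxide) to an alkene.

One group separates the two reactions: C9 bears a 2-furyl group in the 2-furyl member and an ethyl group in the ethyl member. On the left-hand side of each reaction stand two molecules. One is the sulfine, in which C7 carries two methyl groups and is doubly bonded to S5, with a positive formal charge on S5 and a negative one on the terminal oxygen O4. The other is an alkene with a formyl group on C3 and the varied group on C9, these two carbons being joined by a double bond. On the right-hand side stands a single molecule, an uncharged five-membered ring of C7, S5, O4, C9 and C3. Two bonds are new there: C7-C3 forms, and O4-C9 forms. No bond between the labelled atoms is gone. C7-S5 drops to a single bond, and C3-C9 drops to a single bond. The varied group sits directly on C9, an atom whose bonds change: on the left-hand side at an alkene carbon, on the right-hand side at a ring carbon bonded to O4 and C3.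

Lower means further towards the negative; at 1.0 kcal/mol or less apart, two reaction energies are too close to call; the same structures, those optimised at B3LYP-D3(BJ)/def2-SVP, are used at both levels; a reaction energy is, for both members, the difference between the separate, relaxed molecules of the two sides, left-hand side subtracted from right-hand side; neither the kind of energy nor the medium changes: each number is an electronic reaction energy in the gas phase. At B3LYP/def2-SVP the 2-furyl member shows a reaction energy of -15.8 kcal/mol, the ethyl member one of -23.6 kcal/mol, so that the ethyl member lies 7.8 kcal/mol lower. The 2-furyl member has a reaction energy of -26.2 kcal/mol at B3LYP-D3(BJ)/def2-SVP, the ethyl member one of -33.9 kcal/mol: the ethyl member is lower in reaction energy by 7.7 kcal/mol. The difference, the ethyl member's reaction energy less the 2-furyl member's, is itself a reaction energy: that of a formal exchange, the ethyl member's reaction run forwards and the 2-furyl member's run backwards. Between B3LYP/def2-SVP and B3LYP-D3(BJ)/def2-SVP the shifts in reaction energy are -10.4 kcal/mol for the 2-furyl member, -10.3 kcal/mol for the ethyl member; the difference between the two changes by 0.1 kcal/mol, from -7.8 kcal/mol to -7.7 kcal/mol. From 378 reactions of this class 495 pairs were formed and counted: this change of level shifts a reaction energy by 9.3 kcal/mol and the difference within a pair by 0.5 kcal/mol, median sizes; in eight pairs out of ten the difference changes by at most 1.2 kcal/mol; 386 pairs can be ranked at B3LYP/def2-SVP, and at B3LYP-D3(BJ)/def2-SVP the ranking is unchanged in 357, reversed in none and lost, as too close, in 29; the pairs counted for the class include this pair. If a further pair from the class is to be judged, take the difference as it stands at B3LYP/def2-SVP and use that value at B3LYP-D3(BJ)/def2-SVP: eight pairs out of ten stay within 1.2 kcal/mol; the ranking is kept in 357 of 386 ranked pairs; single reaction energies are shifted at least twice as much, 9.3 kcal/mol against 0.5 kcal/mol in the median; the 1.2 kcal/mol reflects how the differences scatter, not how accurate either level is. In this pair the difference changes by 0.1 kcal/mol, within the rule's 1.2 kcal/mol; at B3LYP/def2-SVP as at B3LYP-D3(BJ)/def2-SVP, the lower reaction energy belongs to the ethyl member.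

How often such an estimate holds was counted on some computed cases of the class; for further cases it may hold less often.

The def2-SVP basis is too small for the bonds of oxidised sulfur. On the same geometries the more reliable ωB97M-V/def2-TZVP gives reaction energies of -22.3 kcal/mol for the 2-furyl member and -27.8 kcal/mol for the ethyl member.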